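How close did a forecast made from the bare structures come to the calculation for this reaction?

Let's begin with what the forecaster could see, and what it could not. The forecaster saw the structures, the bonds that change, the level, the medium and the question; it saw no number of the calculation. The reaction as drawn is `COc1ccc([CH:1]=[N+:5]=[N-:6])cc1.FC(F)[C:2]#[CH:8]>>COc1ccc([C@H:1]2[N:5]=[N:6][C:2](C(F)F)=[CH:8]2)cc1`. As drawn, from left to right, this step is a 1,3-dipolar cycloaddition of a diazo compound to an alkyne. Partner A is `COc1ccc([CH:1]=[N+:5]=[N-:6])cc1`, which bears C1, N5 and N6, and partner B is `[CH:8]#[C:2]C(F)F`, which bears C2 and C8.

Read the drawing atom by atom. C1 carries a hydrogen and the methoxy-substituted aryl ring, and C2 carries the difluoromethyl group. C8 is the alkyne carbon with the hydrogen. N5 stands between C1 and N6, with a formal positive charge on N5 and a formal negative charge on N6 in partner A. Both formal charges are gone in the product. The new bonds are C1-C8 and N6-C2, and they close a ring of five atoms: C1, N5, N6, C2 and C8.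

Now the reasoning, step by step. The forecaster reasoned that the methoxy group would send electron density through the aryl ring to C1. It thought the difluoromethyl group would make C8 the electrophilic end of the alkyne. It expected the C1-C8 distance to be the shorter of the two, because N6 should be the weaker nucleophilic end and C2 should be the more encumbered carbon. The forecaster argued that this pairing of donor and acceptor would ease the barrier, and it reasoned that joining two molecules into one would add an entropic cost. It expected a strongly exergonic step, so it inferred an early transition state with both forming bonds still long.

Now we can open the calculation. The setting, unless another is named: free energy (low modes after Grimme, 1 M), ωB97M-V/def2-TZVP//B3LYP-D3(BJ)/def2-SVP, the gas phase, with a barrier measured from the separated molecules. On the way from the two molecules to the ring, the path has a single stage. A useful first figure is a barrier of 8.7 kcal/mol above the separated molecules, in electronic energy at B3LYP-D3(BJ)/def2-SVP in the gas phase. The calculation also surrounds the structures with continuum media. Going from the gas phase to the SMD (solvation model based on density) continuum model of toluene at B3LYP-D3(BJ)/def2-SVP, in electronic energy, moves the barrier, counted from the separated molecules, by 0.2 kcal/mol: the two values count as about the same. Going from the gas phase to the SMD (solvation model based on density) continuum model of acetonitrile at B3LYP-D3(BJ)/def2-SVP, in electronic energy, moves the barrier, counted from the separated molecules, by 0.2 kcal/mol: the two values count as about the same.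

Next comes the free-energy barrier across the methods. Keeping the structures of the saddle point and of the minima on both sides as B3LYP-D3(BJ)/def2-SVP gave them, the barrier in free energy (low modes after Grimme, 1 M) above the separated molecules in the gas phase is 21.0 kcal/mol at B3LYP-D3(BJ)/def2-SVP, 22.9 kcal/mol at B3LYP-D3(BJ)/def2-TZVP, 23.6 kcal/mol at M06-2X/6-311+G(d,p), 25.8 kcal/mol at M06-2X/def2-TZVP and 24.0 kcal/mol at ωB97M-V/def2-TZVP. The blind forecast of 23.0 kcal/mol for the barrier in free energy (low modes after Grimme, 1 M) above the separated molecules at ωB97M-V/def2-TZVP//B3LYP-D3(BJ)/def2-SVP in the gas phase proved 1.0 kcal/mol too low, which counts as a hit. For the step as a whole, the calculation has a reaction energy of -40.9 kcal/mol between the separate, relaxed molecules of the two sides, in free energy (low modes after Grimme, 1 M) at ωB97M-V/def2-TZVP//B3LYP-D3(BJ)/def2-SVP in the gas phase.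

What does it cost each partner to reach the saddle point? The electronic distortion energy of partner A at B3LYP-D3(BJ)/def2-SVP in the gas phase, 15.6 kcal/mol, is larger than that of partner B, 8.4 kcal/mol. Against these costs stands an electronic interaction energy of -15.2 kcal/mol between the two distorted partners at the transition state at B3LYP-D3(BJ)/def2-SVP in the gas phase. The frontier orbitals of the separate partners are worth a look too. Partner A has the HOMO of partner A at -5.2 eV at B3LYP-D3(BJ)/def2-SVP, and partner B has the LUMO of partner B at -0.1 eV at B3LYP-D3(BJ)/def2-SVP. The gap from the HOMO of partner B to the LUMO of partner A at B3LYP-D3(BJ)/def2-SVP, 6.9 eV, is larger than the gap from the HOMO of partner A to the LUMO of partner B at B3LYP-D3(BJ)/def2-SVP, 5.1 eV.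

Let's turn to the geometry of the saddle point, where the reacting atoms form a ring of five. The carbon-carbon contact comes first, with C1-C8 measuring 2.22 Å at the transition state. The forecast of 2.22 Å for C1-C8 proved exactly right, which counts as a hit. The contact between nitrogen and carbon has N6-C2 measuring 2.34 Å. The forecast of 2.50 Å for N6-C2 proved 0.16 Å too long. For comparison, the ring at the end of the path has C1-C8 measuring 1.50 Å at the product end of the path and N6-C2 measuring 1.43 Å.

Lengths are one way to describe this structure, and electron counts are another. By bond order is meant the Wiberg bond order in the IAO basis, by charge the IAO charge, at B3LYP-D3(BJ)/def2-SVP. The forming bonds show a C1-C8 bond order of 0.30 at the transition state and an N6-C2 bond order of 0.23. The bonds already present in the reacting atoms show a C1-N5 bond order of 1.27, a C8-C2 bond order of 2.56 and an N5-N6 bond order of 2.29.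

The charges can be read pair by pair, atom by atom. On the carbon end of partner A, the path runs from -0.21 e on C1 at the reactant end of the path to -0.12 e on C1 at the transition state. On the nitrogen end, it runs from -0.15 e on N6 at the reactant end of the path to -0.09 e on N6 at the transition state.

That leaves the position of the saddle point along the path. Set against the two ends, C1-C8 has made 30% of its change in bond order, and N6-C2 has made 21% of its change in bond order. On average the two forming bonds stand at 26% of their change in bond order. The same structure has a synchronicity of 0.84 at the transition state. The blind forecast that the transition state would be early holds: the transition state is early.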